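Look at the two molecules with me before any energy comes in. The diene is `Br[C:8]([CH:1]=[CH2:7])=[CH2:4]`: a bromine sits on C8, and the two methylene ends are C7 and C4. Its partner is `C[C:6]1=[CH:3]CCC1=O`, a ring of five atoms. What hangs on its double bond? C6 carries a methyl group and stands next to the carbonyl carbon, while C3 carries a hydrogen and a ring methylene.

Now read the product, `C[C@:6]12C(=O)CC[C@H:3]1[CH2:7][CH:1]=[C:8](Br)[CH2:4]2`. Which bonds are new? C7-C3 forms and C4-C6 forms. C7-C1 drops to a single bond, C8-C4 drops to a single bond, and C3-C6 drops to a single bond. C1-C8 rises to a double bond, and the bromine stays on C8. At the saddle point the reacting atoms form a ring of six atoms, and the approach is endo.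

You now have the step. What you do not yet have is a height. How high is the barrier, and how far does the number differ when other levels are applied to the same optimised structures? Before you hear any energy, take down the convention: the level is B3LYP-D3(BJ)/def2-SVP in the gas phase and the energies are given in electronic energy, unless something else is named; a barrier is counted from the separated molecules.

Take the barriers, one level after another. For the saddle point and its minima, with the saddle point and the minima on both sides kept as optimised at B3LYP-D3(BJ)/def2-SVP, the barrier in electronic energy above the separated molecules in the gas phase comes to 14.1 kcal/mol at B3LYP-D3(BJ)/def2-SVP, 26.6 kcal/mol at B3LYP/6-31G(d), 14.0 kcal/mol at B3LYP-D3(BJ)/6-31G(d), 16.0 kcal/mol at PBE0-D3(BJ)/def2-TZVP and 17.9 kcal/mol at ωB97X-D/def2-SVP.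

And what lies on the product side? At the geometry's own level you find a reaction energy in electronic energy between the separate, relaxed molecules of the two sides at B3LYP-D3(BJ)/def2-SVP in the gas phase that comes to -39.7 kcal/mol. Next in the same order of names comes a reaction energy in electronic energy between the separate, relaxed molecules of the two sides at B3LYP/6-31G(d)//B3LYP-D3(BJ)/def2-SVP in the gas phase that comes to -29.0 kcal/mol. With the dispersion term in the name the result is a reaction energy in electronic energy between the separate, relaxed molecules of the two sides at B3LYP-D3(BJ)/6-31G(d)//B3LYP-D3(BJ)/def2-SVP in the gas phase that comes to -39.4 kcal/mol. The fourth level yields a reaction energy in electronic energy between the separate, relaxed molecules of the two sides at PBE0-D3(BJ)/def2-TZVP//B3LYP-D3(BJ)/def2-SVP in the gas phase that comes to -43.0 kcal/mol. The fifth yields a reaction energy in electronic energy between the separate, relaxed molecules of the two sides at ωB97X-D/def2-SVP//B3LYP-D3(BJ)/def2-SVP in the gas phase that comes to -48.2 kcal/mol.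

Now the shifts in the barrier, in the same order. To begin, set against B3LYP-D3(BJ)/def2-SVP, B3LYP/6-31G(d)//B3LYP-D3(BJ)/def2-SVP raises the barrier, counted from the separated molecules, by 12.6 kcal/mol, both in electronic energy in the gas phase. Then, set against B3LYP-D3(BJ)/def2-SVP, B3LYP-D3(BJ)/6-31G(d)//B3LYP-D3(BJ)/def2-SVP moves the barrier, counted from the separated molecules, by 0.0 kcal/mol, which counts as about the same, both in electronic energy in the gas phase. Going on, set against B3LYP-D3(BJ)/def2-SVP, PBE0-D3(BJ)/def2-TZVP//B3LYP-D3(BJ)/def2-SVP raises the barrier, counted from the separated molecules, by 1.9 kcal/mol, both in electronic energy in the gas phase. To close the list, set against B3LYP-D3(BJ)/def2-SVP, ωB97X-D/def2-SVP//B3LYP-D3(BJ)/def2-SVP raises the barrier, counted from the separated molecules, by 3.8 kcal/mol, both in electronic energy in the gas phase.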